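`[BH3-:8][NH3+:3].C1CC1[N:5]=[CH2:1]>>[BH2:8][NH2:3].C1CC1[NH:5][CH3:1]`

`[BH3-:8][NH3+:3].N#CC[N:5]=[CH2:1]>>[BH2:8][NH2:3].N#CC[NH:5][CH3:1]`

The two reactions drawn here belong to one class: read from left to right, each is a transfer of two hydrogens from an amine borane to an imine.

The two imines differ in one group. In the cyclopropyl member that group is a three-membered carbon ring, and in the cyanomethyl member it is a methylene carrying a cyano group. Each group is attached to N5, the imine nitrogen, and N5 is itself a reacting atom, gaining a bond to hydrogen. The group therefore sits directly on a reacting atom. The other end of the imine double bond is C1, a bare methylene end. The partner in both reactions is ammonia borane, with B8 bonded to N3. H3 starts on N3 and H8 on B8. H3-N3 breaks and H3-N5 forms. B8-H8 breaks and H8-C1 forms. C1-N5 drops to a single bond. The products are aminoborane, with two hydrogens left on each of B8 and N3, and a secondary amine. In that amine, N5 holds the former H3, a methyl group built from C1, and the original group.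

For either member a barrier is the height above the separated molecules; gaps of 1.0 kcal/mol or less are left uncalled; both levels use one set of geometries, optimised at B3LYP-D3(BJ)/def2-SVP; the barriers are given in electronic energy, in the gas phase.

At M06-2X/def2-TZVP one finds a barrier of 11.5 kcal/mol for the cyclopropyl member and of 5.3 kcal/mol for the cyanomethyl member; between the two lies a gap of 6.2 kcal/mol, the cyanomethyl member being the lower.

The cyclopropyl member's barrier stands at 13.2 kcal/mol and the cyanomethyl member's at 7.7 kcal/mol at ωB97M-V/def2-TZVP; the cyanomethyl member's is the lower by 5.5 kcal/mol.

With the change of level the cyclopropyl member's barrier moves by +1.7 kcal/mol and the cyanomethyl member's by +2.4 kcal/mol; the cyanomethyl member's barrier less the cyclopropyl member's makes a gap of -6.2 kcal/mol before the change and of -5.5 kcal/mol after, a move of 0.7 kcal/mol.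

Across 148 counted pairs of 122 reactions in this class, a barrier's move has a median size of 1.8 kcal/mol, a gap's move one of 0.3 kcal/mol, and eight of ten gaps move by no more than 0.6 kcal/mol; where the gap is called at M06-2X/def2-TZVP, in 90 pairs, the order holds at ωB97M-V/def2-TZVP in 80, turns in none and is too close to call in 10; this pair is one of those counted.

As for a further pair of this class, the gap at M06-2X/def2-TZVP stands for the gap at ωB97M-V/def2-TZVP, give or take 0.6 kcal/mol in eight cases of ten; a single barrier is another matter: its median move, 1.8 kcal/mol, is at least twice the gap's, 0.3 kcal/mol; these numbers leave aside how near either level comes to the truth.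

The gap of this pair moves by 0.7 kcal/mol, which lies beyond the 0.6 kcal/mol that covers eight cases of ten; and the order stands: the lower barrier is the cyanomethyl member's at M06-2X/def2-TZVP and at ωB97M-V/def2-TZVP.

How often such an estimate holds was counted on some computed cases of the class; for further cases it may hold less often.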